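`N#CC[N:2]=[N+:5]=[N-:6].N#C[C:9](C#N)=[CH2:1]>>N#CC[N:2]1[N:5]=[N:6][C:9](C#N)(C#N)[CH2:1]1`

`CSc1ccc([N:2]=[N+:5]=[N-:6])cc1.N#C[C:9](C#N)=[CH2:1]>>CSc1ccc([N:2]2[N:5]=[N:6][C:9](C#N)(C#N)[CH2:1]2)cc1`

As drawn, from left to right, either reaction is a 1,3-dipolar cycloaddition of an azide to an alkene.

Same in both reactions: the alkene and the azide unit. The alkene has the double bond C1-C9, with C1 a methylene end and C9 carrying two cyano groups. The azide unit is a chain of three nitrogens: N2 bears the substituent, N5 is the central atom with the formal positive charge, and N6 is the end atom with the formal negative charge.

Bond changes are the same for the cyanomethyl member and the 4-(methylthio)phenyl member. Two bonds form, N2-C1 and N6-C9. C1-C9 and N2-N5 each drop to a single bond. No bond breaks as drawn.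

The one change is the group on N2, an atom that gains a bond, so the varied group sits directly on a reacting atom. In the cyanomethyl member that group is a methylene carbon carrying a cyano group, and this methylene carbon is the atom joined to N2. In the 4-(methylthio)phenyl member it is a benzene ring joined to N2 through one ring carbon, with a methylthio group on the ring carbon opposite.

Products: each member gives a five-membered ring of N2, N5, N6, C9 and C1, with a double bond between N5 and N6, both cyano groups still on C9 and the varied group still on N2.

All barriers here are electronic energies in the gas phase; either member's barrier starts from the separated molecules; the geometries come from B3LYP-D3(BJ)/def2-SVP for both levels; which barrier is the lower is said only for gaps over 1.0 kcal/mol.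

For the cyanomethyl member the barrier at B3LYP-D3(BJ)/def2-SVP is 10.5 kcal/mol, for the 4-(methylthio)phenyl member it is 9.8 kcal/mol: the two lie 0.7 kcal/mol apart, too close to call.

At B3LYP-D3(BJ)/def2-TZVP the calculation gives 14.9 kcal/mol for the cyanomethyl member and 13.4 kcal/mol for the 4-(methylthio)phenyl member; the 4-(methylthio)phenyl member's is the lower by 1.5 kcal/mol.

With the change of level the cyanomethyl member's barrier moves by +4.4 kcal/mol and the 4-(methylthio)phenyl member's by +3.6 kcal/mol; with its sign, as the 4-(methylthio)phenyl member's barrier less the cyanomethyl member's, the gap reads -0.7 kcal/mol and then -1.5 kcal/mol: a move of 0.8 kcal/mol.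

Across 490 counted pairs of 505 reactions in this class, the same change of level moves a barrier by 4.1 kcal/mol in the median and a pair's gap by 0.5 kcal/mol, sizes without sign; eight of ten gaps move by 1.0 kcal/mol or less; among the 278 pairs with a called gap at B3LYP-D3(BJ)/def2-SVP the order is the same at B3LYP-D3(BJ)/def2-TZVP for 234, the other way round for none and too close to call for 44; this pair is one of those counted.

With a further pair of the class in view, what the gap is at B3LYP-D3(BJ)/def2-SVP serves as the estimate at B3LYP-D3(BJ)/def2-TZVP, and eight of ten stay within 1.0 kcal/mol of that; a barrier by itself moves by 4.1 kcal/mol in the median, at least twice as far as a gap (0.5 kcal/mol); the 1.0 kcal/mol comes from the spread of the gaps' moves and says nothing of the error of either level.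

Worked on this pair: a move of 0.8 kcal/mol, within the allowance of 1.0 kcal/mol; and an order that cannot be called at B3LYP-D3(BJ)/def2-SVP is called at B3LYP-D3(BJ)/def2-TZVP: the lower barrier is the 4-(methylthio)phenyl member's.

How often such an estimate holds was counted on some computed cases of the class; for further cases it may hold less often.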